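`COc1cc[c:7]([C:1](=[O:9])[N-:3][O:5][C:4](C)=O)cc1`

The carbonyl carbon C1 has three neighbours: the ring carbon C7, the oxygen O9 and the negatively charged nitrogen N3. The ring is a benzene ring with a methoxy group para to C7. N3 carries one further substituent, the oxygen O5, and O5 is joined to the acetyl group through its carbonyl carbon C4. The step as drawn is `COc1cc[c:7]([C:1](=[O:9])[N-:3][O:5][C:4](C)=O)cc1>>COc1cc[c:7]([N:3]=[C:1]=[O:9])cc1.C[C:4](=O)[O-:5]`. The step drawn here, read from left to right, is a Lossen rearrangement of an O-acyl hydroxamate anion to an isocyanate and a carboxylate ion. Reading across the arrow, C7-N3 forms, C7-C1 breaks and N3-O5 breaks. The ring thus passes from C1 to N3, O5 departs with the acetyl group as the carboxylate, and C1-N3 rises to a double bond in the drawn isocyanate.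

The forecaster reasoned that the para methoxy group would push electron density into C7 and stabilize the partial positive character building there. An electron-rich ring should therefore migrate more readily than plain phenyl or an alkyl group. The forecaster expected acetate to leave easily, with its charge spread over two oxygens and further stabilized by the surrounding continuum. It reasoned that N3-O5 cleavage should be inexpensive at the saddle point. The starting anion should itself be stabilized, with its charge delocalized over N3 and O9; the forecaster mistakenly included the ester carbonyl too, which lies beyond O5 and cannot share the charge by resonance. The forecaster judged that breaking a carbon-carbon bond from that anion would still cost energy. The forecaster concluded that the barrier should be lower than for an unactivated ring. For the overall change the forecaster expected a neutral isocyanate with a strong cumulated double-bond system and a free, well-solvated acetate. It argued that exchanging a carbon-carbon single bond and a weak nitrogen-oxygen single bond for a carbon-nitrogen double bond should be clearly downhill.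

How high the saddle point lies depends on what is quoted, so the convention comes before any number. The level is ωB97M-V/def2-TZVP//B3LYP-D3(BJ)/ma-def2-SVP (with p functions on hydrogen) in a conductor-like polarizable continuum model of water and the energies are given in electronic energy, unless something else is named; a barrier is counted from the reactant at its lowest located minimum; the geometries were optimised in that medium too. On that footing the calculation finds a barrier in electronic energy above the reactant at its lowest located minimum at ωB97M-V/def2-TZVP//B3LYP-D3(BJ)/ma-def2-SVP (with p functions on hydrogen) in a conductor-like polarizable continuum model of water that comes to 29.3 kcal/mol. The blind forecast of 22.0 kcal/mol for the barrier in electronic energy above the reactant at its lowest located minimum at ωB97M-V/def2-TZVP//B3LYP-D3(BJ)/ma-def2-SVP (with p functions on hydrogen) in a conductor-like polarizable continuum model of water came out 7.3 kcal/mol too low.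

That figure is one of several correct numbers for the same saddle point, and the kind of energy is the next thing to vary. Zero-point energy brings a barrier in electronic energy with zero-point energy above the reactant at its lowest located minimum at ωB97M-V/def2-TZVP//B3LYP-D3(BJ)/ma-def2-SVP (with p functions on hydrogen) in a conductor-like polarizable continuum model of water that comes to 26.5 kcal/mol. Enthalpy gives a barrier in enthalpy above the reactant at its lowest located minimum at ωB97M-V/def2-TZVP//B3LYP-D3(BJ)/ma-def2-SVP (with p functions on hydrogen) in a conductor-like polarizable continuum model of water that comes to 27.1 kcal/mol. Free energy with harmonic vibrations gives a barrier in free energy (harmonic, 1 atm) above the reactant at its lowest located minimum at ωB97M-V/def2-TZVP//B3LYP-D3(BJ)/ma-def2-SVP (with p functions on hydrogen) in a conductor-like polarizable continuum model of water that comes to 25.9 kcal/mol. Low modes treated after Grimme give a barrier in free energy (low modes after Grimme, 1 atm) above the reactant at its lowest located minimum at ωB97M-V/def2-TZVP//B3LYP-D3(BJ)/ma-def2-SVP (with p functions on hydrogen) in a conductor-like polarizable continuum model of water that comes to 26.0 kcal/mol. The standard state of a dissolved species is the reference concentration at which its free energy is taken to apply. The molar standard state brings a barrier in free energy (harmonic, 1 M) above the reactant at its lowest located minimum at ωB97M-V/def2-TZVP//B3LYP-D3(BJ)/ma-def2-SVP (with p functions on hydrogen) in a conductor-like polarizable continuum model of water that comes to 25.9 kcal/mol. Its counterpart with the low-mode treatment is a barrier in free energy (low modes after Grimme, 1 M) above the reactant at its lowest located minimum at ωB97M-V/def2-TZVP//B3LYP-D3(BJ)/ma-def2-SVP (with p functions on hydrogen) in a conductor-like polarizable continuum model of water that comes to 26.0 kcal/mol.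

The same structures can also be taken to other levels of theory. Keeping the structures of the saddle point and of the minima on both sides as B3LYP-D3(BJ)/ma-def2-SVP (with p functions on hydrogen) gave them, the barrier in electronic energy above the reactant at its lowest located minimum in a conductor-like polarizable continuum model of water is 24.8 kcal/mol at B3LYP-D3(BJ)/ma-def2-SVP (with p functions on hydrogen), 31.0 kcal/mol at M06-2X/def2-TZVP, 27.8 kcal/mol at ωB97X-D/def2-TZVP and 29.3 kcal/mol at ωB97M-V/def2-TZVP.

What remains is where the step leads. The path closes with a reaction energy in electronic energy between the minima at the two ends of the path at ωB97M-V/def2-TZVP//B3LYP-D3(BJ)/ma-def2-SVP (with p functions on hydrogen) in a conductor-like polarizable continuum model of water that comes to -28.3 kcal/mol. The level of the geometries yields a reaction energy in electronic energy between the minima at the two ends of the path at B3LYP-D3(BJ)/ma-def2-SVP (with p functions on hydrogen) in a conductor-like polarizable continuum model of water that comes to -34.2 kcal/mol. The separate molecules show a reaction energy in electronic energy between the separate, relaxed molecules of the two sides at ωB97M-V/def2-TZVP//B3LYP-D3(BJ)/ma-def2-SVP (with p functions on hydrogen) in a conductor-like polarizable continuum model of water that comes to -25.3 kcal/mol. The blind forecast of -30.0 kcal/mol for the reaction energy in electronic energy between the separate, relaxed molecules of the two sides at ωB97M-V/def2-TZVP//B3LYP-D3(BJ)/ma-def2-SVP (with p functions on hydrogen) in a conductor-like polarizable continuum model of water came out 4.7 kcal/mol too low.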